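Read from the drawing, the alkyne `[CH:8]#[C:1]c1cccc(F)c1` has two different ends. C1 carries a benzene ring with a fluorine atom in the meta position, and C8 carries a hydrogen atom. The boron compound `C[B:5](C)[Cl:3]` has B5 as its reacting atom: B5 carries two methyl groups and Cl3, and the two methyl groups stay on B5 throughout the drawn change. The whole change is `Fc1cccc([C:1]#[CH:8])c1.C[B:5](C)[Cl:3]>>C[B:5](C)/[C:1](c1cccc(F)c1)=[CH:8]\[Cl:3]`. The step drawn here, read from left to right, is a haloboration of an alkyne, boron and the halogen adding to one side over four centres.

Two bonds form, C1-B5 and C8-Cl3, and one breaks, B5-Cl3. C1-C8 is drawn as a triple bond on the left and as a double bond on the right. Boron ends up on the carbon that holds the ring, and chlorine on the carbon that holds the hydrogen atom. Four atoms take part in this exchange: C1, C8, B5 and Cl3. What remains open cannot be read from the drawing: where the transition state lies on the path, how high it stands, and how the three bonds share out their changes.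

The setting, unless another is named: electronic energy, B3LYP-D3(BJ)/def2-SVP, the gas phase, with a barrier measured from the complex of the two partners. Bond orders are Wiberg bond orders in the IAO basis. The three bonds to read on the climb are C1-B5, C8-Cl3 and B5-Cl3. Once 25% of the stretch of the path in which the bonds change lies behind, the electronic energy at B3LYP-D3(BJ)/def2-SVP in the gas phase has come to 20.8 kcal/mol above the complex of the two partners; C1-B5 measures 2.00 Å (bond order 0.30), C8-Cl3 measures 2.56 Å (0.06), B5-Cl3 measures 1.91 Å (0.87).

Where does the transition state lie? The transition state comes at 39% of the stretch of the path in which the bonds change. How high does it stand? The calculation gives a barrier of 25.1 kcal/mol in electronic energy above the complex of the two partners at B3LYP-D3(BJ)/def2-SVP in the gas phase. Beside it stands a barrier of 25.9 kcal/mol in electronic energy above the complex of the two partners at ωB97M-V/def2-TZVP//B3LYP-D3(BJ)/def2-SVP in the gas phase. How far have the three bonds come there? At the transition state the three forming and breaking bonds stand, on average, at 43% of their change in bond order; under 40% counts as early and over 60% as late, so it is central; the per cent of the stretch measures something else, the place on the way. Which of the two new bonds has come further at that point, C1-B5 or C8-Cl3? At the transition state, C8-Cl3 is less advanced than C1-B5.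

Do B5-Cl3 and C8-Cl3 change one after the other or together? Along the path B5-Cl3 and C8-Cl3 change together. Along the path the bonds change in one stage. And where on the way does each of the three reach the midpoint of its change? C1-B5 has made half of its change by 35% of the stretch of the path in which the bonds change; C8-Cl3 has made half of its change by 47% of that stretch; B5-Cl3 has made half of its change by 47% of that stretch.

Cl3 is the atom to follow next, bonded to B5 on the left of the drawing and to C8 on the right. Once 98% of the stretch of the path in which the bonds change lies behind, the electronic energy at B3LYP-D3(BJ)/def2-SVP in the gas phase has come to 0.1 kcal/mol below the complex of the two partners; C1-B5 measures 1.58 Å (bond order 0.91), C8-Cl3 measures 1.79 Å (0.98), B5-Cl3 measures 2.68 Å (0.13). From the point at 98% of that stretch the energy has 6.6 kcal/mol yet to fall to the minimum at the product end of the path. The step has a -6.7 kcal/mol reaction energy in electronic energy between the minima at the two ends of the path at B3LYP-D3(BJ)/def2-SVP in the gas phase.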